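`COc1ccc([N+:6]([BH3-:4])=[CH2:5])cc1`

The bonds to be made and broken, H4-C5 and B4-H4, are read from the reaction as drawn: `COc1ccc([N+:6]([BH3-:4])=[CH2:5])cc1>>COc1ccc([N:6]([BH2:4])[CH3:5])cc1`. The step drawn here, read from left to right, is a hydride shift from boron to carbon in the Lewis adduct of a borane and an imine. The step starts from the Lewis adduct of the borane and the imine, and the B-N bond stays; the saddle point and the path are computed here for that adduct alone, in the gas phase. On the left stands one molecule with two formal charges, plus on N6 and minus on B4. N6 has three partners there: B4 through a single bond, C5 through a double bond, and a benzene ring with a methoxy group para to it. B4 bears three hydrogens, H4 among them, and C5 is a methylene end with two hydrogens. On the right stands one neutral molecule, with no formal charge on any atom. H4 passes from B4 to C5: H4-C5 is the new bond, and B4-H4 is gone. C5 carries three hydrogens on the right and is a methyl group on N6. B4 bears two hydrogens on that side, and its third partner is N6. C5-N6 drops to a single bond, and each of the three bonds at N6 is drawn single on the right. By reaction energy is meant the difference between the reactant and the product, each at its lowest located minimum; both levels are run on one set of geometries, from B3LYP-D3(BJ)/def2-SVP; all energies are electronic energies in the gas phase. The reaction energy of this step is -30.4 kcal/mol at B3LYP-D3(BJ)/def2-SVP, -29.1 kcal/mol at B3LYP-D3(BJ)/def2-TZVP; the shift is +1.3 kcal/mol. Within the class, over 90 counted steps, the median shift is +1.3 kcal/mol and eight of ten fall between +0.9 kcal/mol and +1.6 kcal/mol; this step is among those counted and lies inside that span. As to a further step of the class, add 1.3 kcal/mol to the value at B3LYP-D3(BJ)/def2-SVP, and the result estimates that step's reaction energy at B3LYP-D3(BJ)/def2-TZVP, allowing 0.4 kcal/mol, as far as that span reaches from the median; the margin tells how well the one level can stand in for the other in this class, not how accurate either is. Worked on this step, -30.4 kcal/mol plus 1.3 kcal/mol makes -29.1 kcal/mol: the value at B3LYP-D3(BJ)/def2-TZVP, to the tenth.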